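`CCc1ccc(-n2n[n:3][c:6]([C:1]([NH:2][c:4]3ccccc3Cl)=[O:7])c2C)cc1`

A five-membered ring with three nitrogens in a row carries a benzene ring on the nitrogen at the end of that row opposite N3, with an ethyl group at the far end of the benzene ring. A methyl group sits on the adjacent ring carbon, and C6 of the five-membered ring holds the amide carbon C1. C1 bears O7 and N2, and N2 bears H2 and C4 of a second benzene ring, whose neighbouring ring carbon holds chlorine. The molecule is `CCc1ccc(-n2n[n:3][c:6]([C:1]([NH:2][c:4]3ccccc3Cl)=[O:7])c2C)cc1`. The moving part is the bond C1-N2. No bond forms or breaks: this is a turn around the carbon-nitrogen bond of an N-aryl amide. In the form it leaves H2 stands on the side of O7, and in the form it reaches C4 does. The energies and structures come from a neural network potential, OrbMol v2.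

The forecaster read C1-N2 as an amide bond, whose turning broke the donation of the nitrogen lone pair into the carbonyl, and pictured N2 pyramidalising and the axis lengthening at the saddle point. It judged the start the unfavourable form, with the chlorinated ring crowded against N3, twisted out of the amide plane, losing conjugation and bringing its chlorine and pi cloud near the lone pair on N3. The end it took for the usual secondary amide arrangement, with C4 beside O7, H2 pointing towards N3 in a five-membered contact, H2 also able to touch the ortho chlorine, and the aryl ring free to lie almost flat. These gains led it to place the end clearly below the start, by more than the gap of a plain amide. For the barrier it began from a stable anilide, where the aryl ring already competed for the nitrogen lone pair, and then subtracted the energy by which strain had lifted the start. It also reasoned that the stabilisation lost from the electron-poor carbonyl was partly offset by that strain.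

The potential stands in for ωB97M-V with def2-TZVPD. At the saddle point H2 and C4 straddle the carbonyl plane and lean toward O7. The torsion angle O7-C1-N2-H2 goes from about 10° through 70° in the transition structure to about 175°. The dihedral angle O7-C1-N2-C4 is about -165° in the form it leaves, -66° at the transition state and about 5° in the form it reaches. In the form it leaves C1-N2 is 1.37 Å, at the saddle point 1.44 Å, in the form it reaches 1.36 Å. The sum of the three bond angles at N2 goes from 360° in the form it leaves to about 345° at the transition state and to 358° in the form it reaches. C1-O7 measures 1.21 Å in the transition state, against 1.22 Å in the form it leaves and 1.22 Å in the form it reaches. At the transition state C1-C6 stands at 1.46 Å; it is 1.48 Å in the form it leaves and 1.48 Å in the form it reaches. The tilt about C6-C1, counted from flat, goes from about 30° in the form it leaves to about 5° at the saddle and to about 0° in the form it reaches. A turn about N2-C4 comes with the motion. The measure is gas-phase electronic energy, from the first minimum, if nothing else is said. The rotation requires a barrier of 11.4 kcal/mol in electronic energy. The path began from a single initial conformer. Thermal corrections give 10.9 kcal/mol as the free energy of activation at 298 K (low modes after Grimme). The same saddle point defines a return barrier of 15.3 kcal/mol in electronic energy. Just one of the two paths over the top was calculated. The step ends 3.9 kcal/mol below its start in electronic energy. In free energy at 298 K, end minus start is -3.8 kcal/mol. For the barrier in electronic energy the forecast was 11.5 kcal/mol, 0.1 kcal/mol too high. The guess of -7.0 kcal/mol for end minus start in electronic energy lay 3.1 kcal/mol too low. The guess of 1.44 Å for the axis at the transition state met the computed value.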